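`C=[C:8](/[N:11]=[CH:6]/N)[O:7]O>>C=[C:8]=[N:11][C@H:6](N)[O:7]O` is the first reaction and `OC1CN([CH:10]=[O:4])[CH2:12]1>>O[C@H]1C[N+](=[CH:10][OH:4])[CH-:12]1` is the second reaction. How far apart are the barriers of the hydroperoxy shift from carbon to carbon and of the hydrogen shift from carbon to oxygen in electronic energy, and how much does that gap move by the time both are free energies?

Notes to self on the first reaction, start side `C=[C:8](/[N:11]=[CH:6]/N)[O:7]O`. The chain opens with a terminal methylene carbon, double-bonded to C8. C8 carries two further groups: the hydroperoxy group, attached through O7, and the nitrogen N11. N11 is double-bonded to C6, and C6 holds one hydrogen and an amino group. Walking along the chain I read a carbon-carbon double bond, then a single bond, then a carbon-nitrogen double bond, with the hydroperoxy group hanging on the middle carbon.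

Four bonds change. C6-O7 forms and C8-O7 breaks, which means the whole hydroperoxy group leaves one carbon and lands on the other, its oxygen-oxygen bond and its hydrogen untouched. C6-N11 drops to a single bond. C8-N11 rises to a double bond. The reacting atoms C6, O7, C8 and N11 form a ring of four at the saddle point.

The end side is `C=[C:8]=[N:11][C@H:6](N)[O:7]O`. C8 now has two double bonds, one to the methylene carbon and one to N11, and no oxygen. C6 has four different neighbours: hydrogen, the amino group, N11 and O7, and it is drawn as a stereocentre. New at the end are the cumulated pair of double bonds and a carbon bearing both an amino and a hydroperoxy group. No formal charge is drawn on either side. Bonds to hydrogen in the reactant: two on the methylene carbon, one on C6, two on the amino nitrogen, one on the outer oxygen of the hydroperoxy group. Six by my count, and none of them is among the changing bonds.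

Now the second reaction, start side `OC1CN([CH:10]=[O:4])[CH2:12]1`. The skeleton is a saturated ring of four: one nitrogen, two methylene carbons next to it, and a carbon with a hydroxyl group joining the two methylenes. The ring nitrogen carries a formyl group, C10 double-bonded to O4, with one hydrogen on C10. C12 is one of the two ring methylene carbons, and H12 is one of its hydrogens.

O4-H12 forms and C12-H12 breaks: H12 goes from the ring carbon to the formyl oxygen. C10-O4 drops to a single bond. The end side is `O[C@H]1C[N+](=[CH:10][OH:4])[CH-:12]1`. O4 is now a hydroxyl oxygen on C10, C10 is drawn double-bonded to the ring nitrogen, the nitrogen carries a positive formal charge, and C12, left with one hydrogen, carries a negative one. The ring itself stays closed, and the hydroxyl group on it is untouched; its carbon is drawn as a stereocentre. Bonds to hydrogen in the reactant: one on C10, two on each ring methylene, one on the hydroxyl-bearing carbon, one on the hydroxyl oxygen. Seven by my count, and one of them is a changing bond.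

Where the two are alike, off the drawings: in both a nitrogen sits between the carbons involved, in both a double bond to that nitrogen appears where a single bond was drawn, and in both every atom of the start is still there at the end. Where they part: an open chain against a small ring; an oxygen that swaps its carbon partner against an oxygen that picks up a hydrogen; a product drawn with no formal charges against one drawn with a pair of them. Reading the two drawings side by side, in the second reaction a hydrogen is among the atoms whose bonds form or break, in the first reaction none is; both start from one molecule and end as one.

Each barrier is counted from the minimum at the reactant end of the path; all stand at ωB97M-V/def2-TZVP on geometries from B3LYP-D3(BJ)/def2-SVP in the gas phase. Temperature 298.15 K; zero-point and thermal terms from a frequency calculation at B3LYP-D3(BJ)/def2-SVP. The barrier of the first reaction, kind by kind, in kcal/mol: 50.1 (electronic energy), 48.8 (with zero-point energy), 48.3 (enthalpy), 49.6 (free energy, harmonic, 1 atm), 49.6 (free energy, low modes after Grimme, 1 M). The barrier of the second reaction, kind by kind, in kcal/mol: 54.0 (electronic energy), 52.0 (with zero-point energy), 51.4 (enthalpy), 53.2 (free energy, harmonic, 1 atm), 52.8 (free energy, low modes after Grimme, 1 M). From 1 atm to 1 M neither free-energy barrier moves: in each reaction one species becomes one saddle point. The low modes' treatment after Grimme moves the first reaction's barrier by 0.0 and the second's by -0.4 kcal/mol in the last step, apart from the standard state.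

For the hydroperoxy shift around the ring of four, -1.3 kcal/mol is the first reaction's zero-point step; the 2,894 reactions from one molecule with no hydrogen among the atoms whose bonds form or break, whose changing bonds close a ring of four, have a median of -1.9, with the first tenth at -3.3 and the last at -0.8 kcal/mol: it lies between the two tenths. With the formyl oxygen taking a ring hydrogen, among the 345 reactions from one molecule, where a hydrogen goes from carbon to oxygen, the zero-point step has a median of -4.1 and its first and last tenth at -5.2 and -2.9 kcal/mol: the second reaction's, -2.0 kcal/mol, lies above the last. Side by side now, the oxygen shift and the hydrogen shift: adding zero-point energy moves the second reaction's barrier by -2.0 and the first reaction's by -1.3 kcal/mol: the second reaction's step is the lower by 0.7 kcal/mol. In the computed spectra, the first reaction has six modes above 2,500 cm-1 in the reactant and six at the saddle point; the second has seven and six; in both the first count equals the number of bonds to hydrogen atoms. C12-H12 breaks in the second reaction, and of the two zero-point steps the modes above 2,500 cm-1 give -0.5 in the first reaction and -3.9 kcal/mol in the second, 3.4 kcal/mol apart, the lower in the second reaction; all other modes together give -0.8 in the first and +1.9 kcal/mol in the second. Hydrogen moving on one side, none on the other: the zero-point step is the lower where a hydrogen is among the atoms whose bonds form or break, as in 79 of 100 pairs of this kind. The modes above 2,500 cm-1 are the stretches of the bonds to hydrogen; in the second reaction the hydrogen whose bond breaks has no such stretch at the saddle point, and that stretch's zero-point energy comes off the barrier. Back at the opening question on the hydroperoxy shift and the hydrogen shift, the first reaction's barrier less the second's is -3.9 kcal/mol in electronic energy and -3.2 kcal/mol in free energy (low modes after Grimme, 1 M): the gap moves by no more than 1.0 kcal/mol.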